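Question: which bonds does the step `O=[C:3]=[CH:8]Br.CN(C)c1ccc([CH:4]=[O:1])cc1>>CN(C)c1ccc([C@@H:4]2[C@H:8](Br)[C:3](=O)[O:1]2)cc1` make and change, and what sits at its reacting atoms?

The left side holds two molecules. One is bromoketene, `O=[C:3]=[CH:8]Br`, whose terminal carbon C8 bears a bromine atom and a hydrogen atom and is doubly bonded to the central carbon C3. The other is para-dimethylaminobenzaldehyde, `CN(C)c1ccc([CH:4]=[O:1])cc1`, whose aldehyde carbon C4 bears a hydrogen atom and a benzene ring and is doubly bonded to the oxygen O1; the dimethylamino group stands on that ring, para to C4.

As drawn, from left to right, this step is a [2+2] cycloaddition of a ketene with a carbonyl compound to a beta-lactone.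

The right side is one molecule, `CN(C)c1ccc([C@H:4]2[O:1][C:3](=O)[C@H:8]2Br)cc1`, with a four-membered ring of three carbon atoms and one oxygen atom. Two bonds are new. C8-C4 forms between the terminal carbon of the ketene and the aldehyde carbon, and C3-O1 forms between the central carbon of the ketene and the aldehyde oxygen. As drawn, no bond breaks outright. C8-C3 drops to a single bond, and C4-O1 drops to a single bond. In the ring, the bromine-bearing C8 lies between C3 and C4, and the benzene ring stands on C4, which is joined to O1. C4 and C8 are stereocentres in the product, and the drawing fixes the configuration of both.

Throughout this class two molecules become one; both reaction energies are taken between the separate, relaxed molecules of the two sides, the reactant side's energy being taken off the product side's; energies, geometries and harmonic frequencies alike come from B3LYP-D3(BJ)/def2-SVP, gas phase. For this step the calculation gives a reaction energy of -28.9 kcal/mol in electronic energy and of -25.0 kcal/mol with zero-point energy: its correction is +3.9 kcal/mol. The correction is a change in zero-point energy, the energy that every vibration keeps even at absolute zero: where two molecules join, part of their translation and rotation turns into new vibrations, which add to the product side's zero-point energy. Whatever the class, over 22,029 computed steps in which two molecules become one, the largest with 28 non-hydrogen atoms, the corrections have their median at +4.5 kcal/mol; +3.4 kcal/mol to +5.6 kcal/mol holds four in five; so a step of no known class is estimated by its electronic reaction energy plus 4.5 kcal/mol, with 1.1 kcal/mol as the margin. That count is mostly of cycloadditions, though, and a whole class of any kind can lie outside its margin. Narrowed to this class (383 counted steps) the median correction is +4.8 kcal/mol and four in five fall between +4.2 kcal/mol and +5.2 kcal/mol; the step told here stands under that range. The class's rule gives a further step's reaction energy with zero-point energy as its electronic reaction energy plus 4.8 kcal/mol, give or take 0.6 kcal/mol, that range's farthest reach from its median; such a margin covers the correction alone and says nothing of how accurate either reaction energy is. This step by the coarser rule: -24.4 kcal/mol, against -25.0 kcal/mol from the calculation, a gap of 0.6 kcal/mol, inside that rule's margin of 1.1 kcal/mol. The class's rule, worked likewise: -28.9 kcal/mol plus 4.8 kcal/mol gives -24.1 kcal/mol, 0.9 kcal/mol from the computed -25.0 kcal/mol, outside the class's margin of 0.6 kcal/mol; of the two the rule by the count of molecules lands nearer.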